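What can be trusted before any calculation is what the drawing shows, so start there. The cyclic nitrone `C1C[N+:4]([O-:8])=[CH:1]C1` has a five-membered ring in which N4 carries O8 and is double-bonded to C1. O8 bears the negative formal charge and N4 the positive one. C1 bears one hydrogen and one ring methylene, and the remaining ring atoms are methylenes as well. The alkyne `C[C:2]#[C:3]c1cccnc1` has two different ends: C2 bears a methyl group, and C3 bears a pyridine ring.

What has to be known next is which end of the alkyne meets which end of the nitrone. Two bonds must form, and there are two ways of pairing the atoms. Path 1, `C1C[N+:4]([O-:8])=[CH:1]C1.C[C:2]#[C:3]c1cccnc1>>C[C:2]1=[C:3](c2cccnc2)[O:8][N:4]2CCC[C@@H:1]21`, forms C1-C2 and O8-C3 and gives `CC1=C(c2cccnc2)ON2CCC[C@H]12`, with the pyridine ring on the carbon bound to oxygen. Path 2, `C1C[N+:4]([O-:8])=[CH:1]C1.C[C:2]#[C:3]c1cccnc1>>C[C:2]1=[C:3](c2cccnc2)[C@H:1]2CCC[N:4]2[O:8]1`, forms C1-C3 and O8-C2 and gives `C[C:2]1=[C:3](c2cccnc2)[C@H:1]2CCC[N:4]2[O:8]1`, with the methyl group on the carbon bound to oxygen. In both, C1, N4, O8 and the two alkyne carbons make up a ring of five atoms at the transition state. C1-N4 drops to a single bond on either path. C2-C3, a triple bond as drawn, is a double bond in both products. The drawing alone leaves open how high either barrier lies.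

A forecaster who saw only such structures did commit itself. The forecaster reasoned that the pyridyl-bearing C3 would prefer the small oxygen end of the nitrone over the ring carbon C1. It argued that the pyridine ring should help C3 carry developing positive character and that O8 should attack there. The forecaster thought that the pyridine nitrogen might erode this slightly toward path 2. It judged that the penalty at C1 should outweigh that effect. The forecaster expected that path 1 would have the lower barrier, and it guessed a definite size for the gap.

The setting, unless another is named: electronic energy, ωB97M-V/def2-TZVP//B3LYP-D3(BJ)/def2-SVP, the gas phase, with a barrier measured from the separated molecules. First, the ordering of the two paths. The blind forecast that path 1 would have the lower barrier does not hold: the barrier in electronic energy above the separated molecules at ωB97M-V/def2-TZVP//B3LYP-D3(BJ)/def2-SVP in the gas phase on path 1, 13.7 kcal/mol, is higher than that on path 2, 11.0 kcal/mol. The blind forecast of 2.0 kcal/mol for the gap by which path 1 would lie below the other, both barriers taken in electronic energy above the separated molecules at ωB97M-V/def2-TZVP//B3LYP-D3(BJ)/def2-SVP in the gas phase, came out 4.7 kcal/mol too large.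

A sceptic asks for the standing of the two paths in plain terms. Path 2 is favoured over path 1, of the paths computed, and the barrier in electronic energy above the separated molecules at ωB97M-V/def2-TZVP//B3LYP-D3(BJ)/def2-SVP in the gas phase of path 1 lies 2.7 kcal/mol above that of path 2.

A gap between two barriers names no place where it arises. What do the two saddle points look like? The bonds to inspect are the forming ones, and their progress needs a measure: the bond orders are of Wiberg's kind, in the IAO basis, at B3LYP-D3(BJ)/def2-SVP. On the first path, C1-C2 has covered 34% of the way to its product bond order at the transition state of path 1, and O8-C3 has covered 29% of the way to its product bond order. On the second, C1-C3 has covered 30% of the way to its product bond order at the transition state of path 2, and O8-C2 has covered 35% of the way to its product bond order. Where on each path do these saddle points lie? The transition state is early in both paths. Can the two paths be told apart by these shares at all? The two paths are about the same in the mean share of their change in bond order that the two forming bonds have made and the synchronicity, all at the transition state.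

That leaves the ends of the paths. The two products carry the same atoms, with the methyl group and the pyridine ring exchanged, and the drawing gives no energy for either. The reaction energy in electronic energy between the separate, relaxed molecules of the two sides at ωB97M-V/def2-TZVP//B3LYP-D3(BJ)/def2-SVP in the gas phase on path 2, -50.4 kcal/mol, is lower than that on path 1, -47.6 kcal/mol.

One more check is owed: what do the two barriers come to with the method that supplied the geometries? The barrier in electronic energy above the separated molecules at B3LYP-D3(BJ)/def2-SVP in the gas phase on path 2, 6.8 kcal/mol, is lower than that on path 1, 9.0 kcal/mol.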